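Notes to self, starting from the drawing: in `Fc1c(F)c(F)c(-[c:9]2nc[cH:1][n:3][n:6]2)c(F)c1F.C1CC1[C:5]#[CH:4]>>Fc1c(F)c(F)c(-[c:9]2nc[cH:1][c:5](C3CC3)[cH:4]2)c(F)c1F.[N:3]#[N:6]` the six-membered ring on the left holds three nitrogens, and a pentafluorophenyl group sits on C9. C9 has N6 on one side and the unlabelled ring nitrogen on the other. Across the ring from it stands C1, which carries only a hydrogen and is bonded to N3. N3 and N6 are neighbours. On the alkyne, C5 carries the cyclopropyl group and C4 is the terminal carbon with its hydrogen. So the aryl-bearing carbon C9 meets the unsubstituted end of the alkyne, in C9-C4, and the hydrogen-bearing C1 meets the cyclopropyl-bearing end, in C1-C5. Two bonds form. Two bonds break, C9-N6 and N3-C1, and N3 and N6 leave as dinitrogen. The new six-membered ring keeps one nitrogen, with C4 between C9 and C5, and the pentafluorophenyl and cyclopropyl groups both stay on it.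

The step drawn here, read from left to right, is a Diels-Alder reaction of a triazine or pyridazine with an alkyne in which dinitrogen leaves in the same kinetic step. From the saddle point the path followed at this level leads down to the aromatic ring and dinitrogen and passes the bicyclic adduct's geometry without stopping at a minimum.

The saddle point and the minima on both sides were optimised at B3LYP-D3(BJ)/def2-SVP, and every other level here is a single point on those structures. How high is the barrier at the geometry's own level? What do the other two levels give for this one saddle point? How far does each stand from the first number?

The setting, unless another is named: electronic energy, B3LYP-D3(BJ)/def2-SVP, the gas phase; a barrier is measured from the separated molecules. The calculation finds a barrier of 20.0 kcal/mol in electronic energy above the separated molecules at B3LYP-D3(BJ)/def2-SVP in the gas phase. A single point on the optimised structures gives a barrier of 16.7 kcal/mol in electronic energy above the separated molecules at PBE0-D3(BJ)/def2-SVP//B3LYP-D3(BJ)/def2-SVP in the gas phase. The remaining single point comes to a barrier of 19.9 kcal/mol in electronic energy above the separated molecules at PBE0-D3(BJ)/def2-TZVP//B3LYP-D3(BJ)/def2-SVP in the gas phase.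

Now the reaction energies, with the aromatic product and dinitrogen on one side and the two starting molecules on the other. The geometry's own level has a reaction energy of -101.6 kcal/mol in electronic energy between the separate, relaxed molecules of the two sides at B3LYP-D3(BJ)/def2-SVP in the gas phase. The first single point gives a reaction energy of -103.2 kcal/mol in electronic energy between the separate, relaxed molecules of the two sides at PBE0-D3(BJ)/def2-SVP//B3LYP-D3(BJ)/def2-SVP in the gas phase. The second one has a reaction energy of -101.8 kcal/mol in electronic energy between the separate, relaxed molecules of the two sides at PBE0-D3(BJ)/def2-TZVP//B3LYP-D3(BJ)/def2-SVP in the gas phase.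

Back to the barrier, with each single point set against the geometry's own level, in the order used above. In electronic energy in the gas phase, the change from B3LYP-D3(BJ)/def2-SVP to PBE0-D3(BJ)/def2-SVP//B3LYP-D3(BJ)/def2-SVP lowers the barrier, counted from the separated molecules, by 3.3 kcal/mol. For the remaining single point, in electronic energy in the gas phase, the change from B3LYP-D3(BJ)/def2-SVP to PBE0-D3(BJ)/def2-TZVP//B3LYP-D3(BJ)/def2-SVP moves the barrier, counted from the separated molecules, by 0.1 kcal/mol, which counts as about the same.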